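`c1cc(/[C:2](=[CH:6]/[CH:7]=[CH2:3])[CH:4]=[CH2:5])ccn1`

One new sigma bond has to be made: C3-C5 forms between the two terminal methylene carbons of the triene `[CH2:3]=[CH:7]/[CH:6]=[C:2](\[CH:4]=[CH2:5])c1ccncc1`. Nothing is broken outright. Along the chain, C3-C7, C6-C2 and C4-C5 each drops to a single bond, while C7-C6 and C2-C4 each rises to a double bond. The labelled equation is `c1cc(/[C:2](=[CH:6]/[CH:7]=[CH2:3])[CH:4]=[CH2:5])ccn1>>c1cc([C:2]2=[CH:4][CH2:5][CH2:3][CH:7]=[CH:6]2)ccn1`. The pyridyl ring is attached at C2 and takes no part in the bond changes as drawn. The product `[CH:7]1=[CH:6][C:2](c2ccncc2)=[CH:4][CH2:5][CH2:3]1` is a six-membered carbocycle with two double bonds and two adjacent methylene groups, C5 and C3.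

The saddle point and the minima on both sides were optimised at B3LYP-D3(BJ)/def2-SVP in the gas phase; the remaining levels are single points on those structures. Two questions are open for a reader who meets such a barrier in a paper. How high is it at the level of the optimisation? By how much does the number differ when another level is applied to the same stationary points?

As to conventions, what follows is electronic energy at B3LYP-D3(BJ)/def2-SVP in the gas phase wherever nothing else is named, with each barrier counted from the reactant at its lowest located minimum. For the ring closure the optimisation level yields a barrier in electronic energy above the reactant at its lowest located minimum at B3LYP-D3(BJ)/def2-SVP in the gas phase that comes to 27.5 kcal/mol, and beside it stands a reaction energy of -18.9 kcal/mol in electronic energy between the separate, relaxed molecules of the two sides at B3LYP-D3(BJ)/def2-SVP in the gas phase.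

The nearest relative by name lacks the empirical correction term. Here the calculation finds a barrier in electronic energy above the reactant at its lowest located minimum at B3LYP/def2-SVP//B3LYP-D3(BJ)/def2-SVP in the gas phase that comes to 28.7 kcal/mol. Against the level of the geometry, in electronic energy in the gas phase, the change from B3LYP-D3(BJ)/def2-SVP to B3LYP/def2-SVP//B3LYP-D3(BJ)/def2-SVP raises the barrier, counted from the reactant at its lowest located minimum, by 1.2 kcal/mol.

Next, the basis set alone is exchanged. This gives a barrier in electronic energy above the reactant at its lowest located minimum at B3LYP-D3(BJ)/6-31G(d)//B3LYP-D3(BJ)/def2-SVP in the gas phase that comes to 27.6 kcal/mol. Stated as a difference, in electronic energy in the gas phase, the change from B3LYP-D3(BJ)/def2-SVP to B3LYP-D3(BJ)/6-31G(d)//B3LYP-D3(BJ)/def2-SVP moves the barrier, counted from the reactant at its lowest located minimum, by 0.1 kcal/mol, which counts as about the same.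

A range-separated level in the original basis set comes next, with a barrier in electronic energy above the reactant at its lowest located minimum at ωB97X-D/def2-SVP//B3LYP-D3(BJ)/def2-SVP in the gas phase that comes to 29.1 kcal/mol; in electronic energy in the gas phase, the change from B3LYP-D3(BJ)/def2-SVP to ωB97X-D/def2-SVP//B3LYP-D3(BJ)/def2-SVP raises the barrier, counted from the reactant at its lowest located minimum, by 1.6 kcal/mol. Its reaction energy is a reaction energy of -24.1 kcal/mol in electronic energy between the separate, relaxed molecules of the two sides at ωB97X-D/def2-SVP//B3LYP-D3(BJ)/def2-SVP in the gas phase.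

With the triple-zeta basis set, in electronic energy in the gas phase, the change from B3LYP-D3(BJ)/def2-SVP to ωB97X-D/6-311+G(d,p)//B3LYP-D3(BJ)/def2-SVP raises the barrier, counted from the reactant at its lowest located minimum, by 2.4 kcal/mol.

The remaining level has a barrier in electronic energy above the reactant at its lowest located minimum at M06-2X/6-311+G(d,p)//B3LYP-D3(BJ)/def2-SVP in the gas phase that comes to 29.6 kcal/mol, and in electronic energy in the gas phase, the change from B3LYP-D3(BJ)/def2-SVP to M06-2X/6-311+G(d,p)//B3LYP-D3(BJ)/def2-SVP raises the barrier, counted from the reactant at its lowest located minimum, by 2.1 kcal/mol.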